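In `C#[C:3][CH2:4][N:5](N)C(C)=O>>[H]/[C-:4]=[N+:5](\N)C(C)=O.C#[CH:3]` the bond to be made is C3-H4, and the bonds to be broken are C4-H4 and C4-C3. This step is classed by the bonds that change in it: a carbon-hydrogen bond forms, a carbon-carbon bond breaks, a carbon-hydrogen bond breaks and a carbon-nitrogen single bond becomes a double bond; the other members are steps that start from one molecule, taken from two public data sets and computed anew, that share this pattern. Of a structure only the changing bonds, and which of them have an atom in common, decide on membership; 10 non-hydrogen atoms is the largest member's size. The reactant `C#[C:3][CH2:4][N:5](N)C(C)=O` is one open-chain molecule with a terminal alkyne, and it holds no ring and no formal charge. Its inner alkyne carbon, C3, has a triple bond to the unlabelled terminal carbon, which carries one hydrogen, and a single bond to the methylene carbon C4. C4 carries H4 and a second hydrogen and is bonded to N5. N5 has three neighbours, C4, the nitrogen of an amino group and the carbonyl carbon of an acetyl group, and it bears no hydrogen. The two carbons of the breaking C4-C3 bond are also the two ends of the hydrogen's shift: H4 starts on C4 and ends on C3. The step gives two molecules. One is acetylene, `C#[CH:3]`, in which C3 now bears the former H4. The other is `[H]/[C-:4]=[N+:5](\N)C(C)=O`, in which C4-N5 rises to a double bond; C4 bears one hydrogen and a formal negative charge, and N5 bears a formal positive charge. At the saddle point three of the four named atoms, C3, C4 and H4, form a ring, and N5 lies outside it. Gas phase, electronic energies, barriers from the minimum at the reactant end of the path; the geometries come from B3LYP-D3(BJ)/def2-SVP. -2.1 kcal/mol: by so much this step's barrier moves from M06-2X/def2-TZVP, 93.5 kcal/mol, to ωB97M-V/def2-TZVP, 91.4 kcal/mol. That move has a median of -0.3 kcal/mol in its class (94 steps computed alike) and runs from -1.1 kcal/mol to +1.1 kcal/mol in eight of ten: this step lies under the lower end of that span. A small median move, -0.3 kcal/mol: the allowance is what to mind; what carries over to a next step computed alike is the barrier at M06-2X/def2-TZVP plus the class's median, with an allowance of 1.4 kcal/mol, as an estimate of the barrier at ωB97M-V/def2-TZVP: eight of ten or more of the counted steps lay inside. If nothing is added, this step's barrier at M06-2X/def2-TZVP is 2.1 kcal/mol off the one at ωB97M-V/def2-TZVP; once the median is added the distance is 1.8 kcal/mol (the sum: 93.2 kcal/mol): outside the allowance. This step is itself among the 94 steps counted.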